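Start with the groups around the reacting atoms in `C1CC12[CH:4]=[CH:7][CH:2]=[CH:5]2.C[C:6](c1ccccc1)=[S:9]>>C[C@@:6]1(c2ccccc2)[C@@H:4]2C3(CC3)[C@@H:5]([CH:2]=[CH:7]2)[S:9]1`. On the left you have a five-membered ring with two double bonds, C4-C7 and C2-C5. Its outer diene carbons, C4 and C5, each carry one hydrogen, and both are bonded to the ring carbon shared with a three-membered ring. The partner holds a carbon-sulfur double bond, C6-S9. C6 carries a methyl group and a phenyl group. What has to change? Two bonds have to appear: C4-C6 forms and C5-S9 forms. C7-C2 rises to a double bond, while C4-C7 drops to a single bond, C2-C5 drops to a single bond and C6-S9 drops to a single bond.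

The step drawn here, read from left to right, is a hetero-Diels-Alder reaction of a diene with a thiocarbonyl compound.

The saddle point and the minima on both sides were optimised at B3LYP-D3(BJ)/def2-SVP, and every other level you meet is a single point on those geometries. At that saddle point the reacting atoms form a ring of six atoms, and the transition state is exo. What is open? How high is the barrier, what is the reaction energy, and how far do both numbers differ from level to level?

Unless something else is named, barriers are counted from the separated molecules and given in electronic energy, in the gas phase, at B3LYP-D3(BJ)/def2-SVP. The calculation gives a barrier of 5.4 kcal/mol in electronic energy above the separated molecules at B3LYP-D3(BJ)/def2-SVP in the gas phase. And the reaction energy? You get a reaction energy of -18.7 kcal/mol in electronic energy between the separate, relaxed molecules of the two sides at B3LYP-D3(BJ)/def2-SVP in the gas phase.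

What does the dispersion term do? At B3LYP-D3(BJ)/def2-SVP, in electronic energy, the D3(BJ) dispersion term lowers the barrier, counted from the separated molecules, by 14.2 kcal/mol. With that term removed, the computed result is a barrier of 19.6 kcal/mol in electronic energy above the separated molecules at B3LYP/def2-SVP//B3LYP-D3(BJ)/def2-SVP in the gas phase. Next to it stands a reaction energy of -5.1 kcal/mol in electronic energy between the separate, relaxed molecules of the two sides at B3LYP/def2-SVP//B3LYP-D3(BJ)/def2-SVP in the gas phase.

Now turn to a second functional. Its first single point delivers a barrier of 8.0 kcal/mol in electronic energy above the separated molecules at M06-2X/6-31G(d)//B3LYP-D3(BJ)/def2-SVP in the gas phase. The same single point yields a reaction energy of -22.4 kcal/mol in electronic energy between the separate, relaxed molecules of the two sides at M06-2X/6-31G(d)//B3LYP-D3(BJ)/def2-SVP in the gas phase. How large is the shift? Going from B3LYP-D3(BJ)/def2-SVP to M06-2X/6-31G(d)//B3LYP-D3(BJ)/def2-SVP, in electronic energy in the gas phase, raises the barrier, counted from the separated molecules, by 2.6 kcal/mol.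

Keep that functional and take a new basis set, and you find a barrier of 10.9 kcal/mol in electronic energy above the separated molecules at M06-2X/def2-TZVP//B3LYP-D3(BJ)/def2-SVP in the gas phase. It comes with a reaction energy of -18.5 kcal/mol in electronic energy between the separate, relaxed molecules of the two sides at M06-2X/def2-TZVP//B3LYP-D3(BJ)/def2-SVP in the gas phase. And the shift? Going from B3LYP-D3(BJ)/def2-SVP to M06-2X/def2-TZVP//B3LYP-D3(BJ)/def2-SVP, in electronic energy in the gas phase, raises the barrier, counted from the separated molecules, by 5.5 kcal/mol.

A third functional supplies a barrier of 2.5 kcal/mol in electronic energy above the separated molecules at PBE0-D3(BJ)/def2-SVP//B3LYP-D3(BJ)/def2-SVP in the gas phase. Beside it you have a reaction energy of -28.1 kcal/mol in electronic energy between the separate, relaxed molecules of the two sides at PBE0-D3(BJ)/def2-SVP//B3LYP-D3(BJ)/def2-SVP in the gas phase. What is the shift this time? Going from B3LYP-D3(BJ)/def2-SVP to PBE0-D3(BJ)/def2-SVP//B3LYP-D3(BJ)/def2-SVP, in electronic energy in the gas phase, lowers the barrier, counted from the separated molecules, by 2.9 kcal/mol.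

The fourth functional brings a barrier of 10.3 kcal/mol in electronic energy above the separated molecules at ωB97M-V/def2-TZVP//B3LYP-D3(BJ)/def2-SVP in the gas phase. It pairs with a reaction energy of -23.2 kcal/mol in electronic energy between the separate, relaxed molecules of the two sides at ωB97M-V/def2-TZVP//B3LYP-D3(BJ)/def2-SVP in the gas phase. And the shift for this one? Going from B3LYP-D3(BJ)/def2-SVP to ωB97M-V/def2-TZVP//B3LYP-D3(BJ)/def2-SVP, in electronic energy in the gas phase, raises the barrier, counted from the separated molecules, by 4.9 kcal/mol.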